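`O=[C:1]1[CH:2]=[C:6](c2ccncc2)[C@@H:5]1F>>O=[C:1]=[CH:2]/[C:6](c1ccncc1)=[CH:5]\F`

`O=[C:1]1[CH:2]=[C:6](OC(F)(F)F)[C@H:5]1F>>O=[C:1]=[CH:2]/[C:6](OC(F)(F)F)=[CH:5]\F`

The two reactions drawn here belong to one class: read from left to right, each is an electrocyclic ring opening of a cyclobutenone to a vinylketene.

What stays the same in both reactions is the ring and the way it opens. The 4-pyridyl member and the trifluoromethoxy member each start from a four-membered carbon ring that holds a ketone, one ring double bond and one carbon bearing fluorine. In the labelled drawings, C1 is the carbonyl carbon, C2 the ring carbon that carries hydrogen, C6 the partner of C2 in the ring double bond, and C5 the carbon with hydrogen and fluorine, which closes the ring back to C1. In both reactions C1-C5 breaks, and no new bond forms. C1-C2 rises to a double bond, C6-C5 rises to a double bond, and C2-C6 drops to a single bond. The one group that is changed stands on C6: a pyridine ring attached through its carbon opposite the ring nitrogen in the 4-pyridyl member, and an oxygen that carries a trifluoromethyl group in the trifluoromethoxy member. C6 is bonded directly to C5, an end of the breaking bond. Each product is an open chain, with the oxygen, C1 and C2 in the ketene unit and the fluorine still on C5.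

The barriers are given in electronic energy, all of them at B3LYP-D3(BJ)/def2-SVP; the geometries come from the gas phase for both media; gaps of 1.0 kcal/mol or less are left uncalled; the zero of both barriers is the reactant at its lowest located minimum.

In the gas phase the barrier is 33.8 kcal/mol for the 4-pyridyl member and 30.5 kcal/mol for the trifluoromethoxy member: the two lie 3.3 kcal/mol apart, and the trifluoromethoxy member has the lower barrier.

In a conductor-like polarizable continuum model of acetonitrile the calculation gives 35.2 kcal/mol for the 4-pyridyl member and 32.5 kcal/mol for the trifluoromethoxy member; between the two lies a gap of 2.7 kcal/mol, the trifluoromethoxy member being the lower.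

Going from the gas phase to the conductor-like model of acetonitrile, the barrier of the 4-pyridyl member moves by +1.4 kcal/mol, that of the trifluoromethoxy member by +2.0 kcal/mol: the gap (the trifluoromethoxy member's barrier less the 4-pyridyl member's) goes from -3.3 kcal/mol to -2.7 kcal/mol and so moves by 0.6 kcal/mol.

Across 350 counted pairs of 307 reactions in this class, by size, the median move is 1.4 kcal/mol for a barrier and 0.4 kcal/mol for a gap, and eight gaps of ten move by 0.7 kcal/mol or less; where the gap is called in the gas phase, in 237 pairs, the order holds in the conductor-like model of acetonitrile in 213, turns in none and is too close to call in 24; the count takes in this pair too.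

As for a further pair of this class, the estimate of the gap in the conductor-like model of acetonitrile is the gap in the gas phase, to within 0.7 kcal/mol in eight cases of ten; the barriers themselves move at least twice as far: 1.4 kcal/mol in the median against 0.4 kcal/mol; these numbers leave aside how near the continuum model comes to the truth.

This pair's own move of the gap, 0.6 kcal/mol, lies within the 0.7 kcal/mol that covers eight cases of ten; the order of the two holds, with the trifluoromethoxy member the lower in the gas phase as in the conductor-like model of acetonitrile.

How often such an estimate holds was counted on some computed cases of the class; for further cases it may hold less often.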